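In `[CH:3]#[N+:1][NH-:8]`, C3 carries one hydrogen and is triply bonded to N1, which bears the formal positive charge. N8, bonded to N1, carries one hydrogen and the formal negative charge. `[O:6]=[C:5]1CCCC1` is a ring of five carbons with one oxygen outside the ring. Its carbonyl carbon C5 is doubly bonded to O6 and flanked by two methylene groups. The reaction as drawn is `[CH:3]#[N+:1][NH-:8].C1CC[C:5](=[O:6])C1>>C1CC[C:5]2(C1)[NH:8][N:1]=[CH:3][O:6]2`. As drawn, from left to right, this step is a 1,3-dipolar cycloaddition of a nitrile imine to a carbonyl group. Partner A is `[CH:3]#[N+:1][NH-:8]`, which bears N1, C3 and N8, and partner B is `[O:6]=[C:5]1CCCC1`, which bears C5 and O6.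

Two bonds form, C3-O6 and N8-C5, while C3-N1 drops to a double bond and O6-C5 drops to a single bond. The hydrogen on N8 stays on that atom, and C3, O6, C5, N8 and N1 make up the new ring, with C5 shared by both rings. How long are the new contacts at the saddle point, how far has each come, and what becomes of the bonds that were present from the start?

The reacting atoms at the saddle point form a ring of five atoms, and the optimised structure has 1.98 Å for C3-O6 and 2.24 Å for N8-C5 at the transition state. Against these stand C3-O6 measuring 1.35 Å at the product end of the path and N8-C5 measuring 1.48 Å. Next, the electron count in each link: by bond order is meant the Wiberg bond order in the IAO basis, by charge the IAO charge, at B3LYP-D3(BJ)/def2-SVP. The bond order of C3-O6 at the transition state, 0.31, and that of N8-C5, 0.28, are about the same. At the transition state, C3-O6 and N8-C5 are about equally far along, and the two forming bonds have made 29% of their change in bond order on average at the transition state. The bonds of the original skeleton carry a C3-N1 bond order of 2.13, an O6-C5 bond order of 1.57 and an N1-N8 bond order of 1.39. Where does this point lie between the two ends? The saddle point is early, and the path has a single stage.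

Which partner gives electrons? For the energetics, energies are given in free energy (low modes after Grimme, 1 M) at PBE0-D3(BJ)/def2-TZVP//B3LYP-D3(BJ)/def2-SVP in the gas phase, unless something else is named, and a barrier is counted from the complex of the two partners. On the orbital side, the gap from the HOMO of partner A to the LUMO of partner B at B3LYP-D3(BJ)/def2-SVP, 6.0 eV, and the gap from the HOMO of partner B to the LUMO of partner A at B3LYP-D3(BJ)/def2-SVP, 5.9 eV, are about the same. In the charges, partner A has given up 0.06 e of charge at the transition state, and partner B has taken up 0.06 e of charge at the transition state. Within partner A, the path starts with C3 with a charge of -0.20 e at the reactant end of the path and reaches C3 with a charge of -0.01 e at the transition state.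

What does it cost to bend each partner into its shape at the saddle point? The electronic distortion energy of partner A at B3LYP-D3(BJ)/def2-SVP in the gas phase, 19.1 kcal/mol, is larger than that of partner B, 6.5 kcal/mol. The two bent partners then meet with an electronic interaction energy of -17.5 kcal/mol between the two distorted partners at the transition state at B3LYP-D3(BJ)/def2-SVP in the gas phase.

How high is the step, and where does it end? The calculation gives an 18.2 kcal/mol barrier in free energy (low modes after Grimme, 1 M) above the complex of the two partners at PBE0-D3(BJ)/def2-TZVP//B3LYP-D3(BJ)/def2-SVP in the gas phase. The path closes at the spiro ring system with a -37.8 kcal/mol reaction energy in free energy (low modes after Grimme, 1 M) between the minima at the two ends of the path at PBE0-D3(BJ)/def2-TZVP//B3LYP-D3(BJ)/def2-SVP in the gas phase.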